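Look at the drawing, `COC(=O)[N-:6][N+:1](C)=[CH2:5].Br[C:8]#[CH:4]>>COC(=O)[N:6]1[N:1](C)[CH2:5][C:8](Br)=[CH:4]1`, and ask what sits at the atoms that react. As drawn, from left to right, this step is a 1,3-dipolar cycloaddition of an azomethine imine to an alkyne. What do you find in the azomethine imine? N6, N1 and C5 stand in a row. N6 carries the formal negative charge and a methoxycarbonyl group. N1 carries the formal positive charge and a methyl group, and it is double-bonded to C5, a methylene end with two hydrogens. And the partner? It is an alkyne with bromine on C8 and hydrogen on C4, joined by the triple bond C8-C4. Which atoms meet? The methylene carbon C5 meets the bromine-bearing C8, and the new bond C5-C8 forms. N6 meets the hydrogen-bearing C4, and the new bond N6-C4 forms. C5-N1 drops to a single bond, and C8-C4 is a double bond in the product. What do you get? You get a five-membered ring, in the order N6, N1, C5, C8, C4, and neither nitrogen bears a formal charge.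

Every structure stays as optimised in the gas phase; a solvent model changes the energy alone; every barrier here is an electronic energy at B3LYP-D3(BJ)/def2-SVP; as its zero a barrier has the separated molecules. In a conductor-like polarizable continuum model of acetonitrile this step's barrier is 5.3 kcal/mol; in the SMD (solvation model based on density) continuum model of acetonitrile it is 3.5 kcal/mol, and the shift is -1.8 kcal/mol. In the class as counted, 207 steps, the shifts centre on a median of -0.7 kcal/mol, with eight of ten inside -1.3 kcal/mol to -0.3 kcal/mol; this step is one of the counted; it lies below that span. Turning to a further step of this class, the estimate of the barrier in the SMD model of acetonitrile is the value in the conductor-like model of acetonitrile less 0.7 kcal/mol; that estimate has a margin of 0.6 kcal/mol, the farthest that the span runs from its median; what the margin covers is the shift's spread among the counted steps, not a model's error; the margin of this class is larger than half of its median shift (0.6 kcal/mol against 0.7 kcal/mol): in eight of ten counted steps the barrier shifts the same way, by -1.3 kcal/mol at one end and -0.3 kcal/mol at the other. For the step at hand, 5.3 kcal/mol less 0.7 kcal/mol gives 4.6 kcal/mol, while the SMD model of acetonitrile gives 3.5 kcal/mol; the gap, 1.1 kcal/mol, lies outside the margin; with nothing taken off the gap would be 1.8 kcal/mol.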